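Could you walk me through what changes in this step, atom by atom, when the ring and the alkyne meet?

Gladly, and we start with what sits on the reacting atoms in the drawing: `CCC[c:1]1[n:8][n:11][cH:6][n:2][n:9]1.C[C:5]#[CH:7]>>CCC[C@:1]12[N:8]=[N:11][C@H:6]([N:2]=[N:9]1)[CH:7]=[C:5]2C`. As drawn, from left to right, this step is a Diels-Alder reaction of an azine with an alkyne. On the left, the ring carbon C1 bears a propyl group and the ring carbon C6 bears a hydrogen atom. Nitrogen atoms flank both of them: N8 and N9 at C1, N11 and N2 at C6. The azine is a tetrazine, a six-membered ring of four nitrogen atoms and two carbon atoms. Its partner is propyne, whose triple bond joins C5, which bears a methyl group, to C7, which bears a hydrogen atom. On the right stands one bicyclic molecule. Two bonds are new there: C1-C5 forms at the propyl-bearing carbon, and C6-C7 forms at the other ring carbon. C1 and C6 are the bridgeheads of the product, and three two-atom bridges link them: N8 and N11, N9 and N2, C5 and C7. C1-N8, C1-N9, N2-C6 and N11-C6 each drop to a single bond. N8-N11 and N9-N2 each rise to a double bond. C5-C7 drops to a double bond.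

The energies are electronic, in the gas phase; by reaction energy is meant the difference between the separate, relaxed molecules of the two sides; one set of geometries, optimised at B3LYP-D3(BJ)/def2-SVP, serves both levels. At B3LYP/def2-SVP this step's reaction energy is -31.0 kcal/mol; at B3LYP-D3(BJ)/def2-SVP it is -39.0 kcal/mol, a shift of -8.0 kcal/mol. For this class (182 counted steps), the shift has its median at -8.8 kcal/mol; -11.0 kcal/mol to -6.9 kcal/mol holds eight of ten; this step is among those counted and lies inside that span. With a further step of this class in hand, take 8.8 kcal/mol off its reaction energy at B3LYP/def2-SVP to estimate the one at B3LYP-D3(BJ)/def2-SVP, usually to within 2.2 kcal/mol (how far that span reaches from its median); the margin is on the shift between the two levels alone, not on how accurate either level is. For this step the rule yields -31.0 kcal/mol less 8.8 kcal/mol, that is -39.8 kcal/mol, against -39.0 kcal/mol at B3LYP-D3(BJ)/def2-SVP, a gap of 0.8 kcal/mol, inside the margin; without the median shift the two values lie 8.0 kcal/mol apart.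

How often such an estimate holds was counted on some computed cases of the class; for further cases it may hold less often.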